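Notes to self on this one. The forecaster could see the structures, the bonds that change, the level and the medium; it could see no energy, no length and no bond order from the calculation. The reaction as drawn: `C[S@:4](=[O:2])[C:1]1(C#N)CC[CH2:9]1>>C[S:4][OH:2].N#C[C:1]1=[CH:9]CC1`. As drawn, from left to right, this step is a sulfoxide syn elimination.

Reading the drawing: C1 sits in a four-membered ring and carries the cyano group and S4. C9 is the ring neighbour of C1 and carries H9. S4 carries a methyl group and O2. H9-O2 forms, while H9-C9 and C1-S4 break. C9-C1 rises to a double bond, S4-O2 drops to a single bond, and the four-membered ring stays.

The forecaster pictured O2 swinging over to H9. It reasoned that H9 would pass to O2 in one cyclic arrangement with no intermediate. The forecaster reasoned that the cyano group on C1 would hinder positive character there as sulfur left. It also thought the group would weaken the carbon-sulfur bond. The forecaster expected these two effects to partly cancel. It reasoned that the ring would pay part of the cost of its double bond at the transition state. The ring should also force H9 and S4 into an eclipsed arrangement. The forecaster guessed a value for the barrier from these effects. It expected C1-S4 to be stretched well beyond its normal length. H9 should sit between C9 and O2. The forecaster reasoned that making and breaking would be equally advanced. It concluded that the transition state would be central.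

Now the height of the step. Unless the sentence names something else, read every energy as electronic energy at ωB97M-V/def2-TZVP on geometries from B3LYP-D3(BJ)/def2-SVP in the gas phase and every barrier as measured from the reactant at its lowest located minimum. The calculation gives a 37.7 kcal/mol barrier above the reactant at its lowest located minimum, in electronic energy at ωB97M-V/def2-TZVP//B3LYP-D3(BJ)/def2-SVP in the gas phase. The blind forecast of 30.0 kcal/mol for the barrier in electronic energy above the reactant at its lowest located minimum at ωB97M-V/def2-TZVP//B3LYP-D3(BJ)/def2-SVP in the gas phase was 7.7 kcal/mol too low. For the whole step, the computed figure is a reaction energy of 22.0 kcal/mol between the separate, relaxed molecules of the two sides, in electronic energy at ωB97M-V/def2-TZVP//B3LYP-D3(BJ)/def2-SVP in the gas phase.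

Next, the geometry, beginning with the carbon-sulfur bond. The path starts with C1-S4 measuring 1.90 Å at the reactant end of the path and passes through C1-S4 measuring 2.52 Å at the transition state. The forecast of 2.30 Å for C1-S4 was 0.22 Å too short.

Then the hydrogen and its two partners. H9 starts on C9 with H9-C9 measuring 1.10 Å at the reactant end of the path, and the saddle point has H9-C9 measuring 1.33 Å at the transition state. O2 finishes with H9-O2 measuring 0.97 Å at the product end of the path, and the saddle point has H9-O2 measuring 1.27 Å at the transition state. For that distance, the forecast of 1.28 Å for H9-O2 was 0.01 Å too long, which counts as a hit.

What moves in the saddle point itself? The optimised structure has a single imaginary frequency of 1118i cm-1. H9-O2 makes up 53% of the stretching of the three forming and breaking bonds in the imaginary mode, and H9-C9 makes up 47% of the stretching of the three forming and breaking bonds in the imaginary mode. C1-S4 makes up 0% of the stretching of the three forming and breaking bonds in the imaginary mode.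

Now the electrons. By bond order is meant the Wiberg bond order in the IAO basis, by charge the IAO charge, at B3LYP-D3(BJ)/def2-SVP. Sulfur comes in as S4 with a charge of 1.04 e at the reactant end of the path and stands as S4 with a charge of 0.63 e at the transition state at the saddle point. Its oxygen comes in as O2 with a charge of -0.86 e at the reactant end of the path and stands as O2 with a charge of -0.66 e at the transition state there. The migrating atom appears as H9 with a charge of 0.15 e at the reactant end of the path and as H9 with a charge of 0.23 e at the transition state.

Bond by bond, the saddle point shows an H9-O2 bond order of 0.42, an H9-C9 bond order of 0.46 and a C1-S4 bond order of 0.32. Inside the ring sits a C9-C1 bond order of 1.29. H9-O2 has made 49% of its change in bond order, and H9-C9 has made 51% of its change in bond order. At the transition state, H9-C9 and H9-O2 are about equally far along. C1-S4 has made 60% of its change in bond order at the transition state. The three forming and breaking bonds have made 53% of their change in bond order on average, with a synchronicity of 0.94 at the transition state. The blind forecast that the transition state would be central holds: the transition state is central.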